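What could the forecaster see, and what was hidden? It had the two drawn structures, the bonds that change, the method and the medium; no computed number was in view. The reactant is `[H]/N=[C:8](/C)[CH:7](N)[C:1](C)=[O:9]` and the product is `[H]/N=[C:8](/C)[O:9]/[C:1](C)=[CH:7]/N`. In the reactant C8 is bonded to C7, and C7 is bonded to C1, which holds O9 by a double bond. In the product C8 is bonded to O9. Between the two drawings C8-O9 forms and C8-C7 breaks, while C1-C7 rises to a double bond and C1-O9 drops to a single bond. The four atoms C8, C7, C1 and O9 close a ring of four at the saddle point.

What did the forecaster make of this? The forecaster reasoned that a shift of this kind through a four-membered ring has no favourable orbital arrangement, so the barrier should be high. It thought that the nitrogen next to C8 could let that carbon tolerate partial positive charge, and that the amino group on C7 could push electron density into the developing double bond. The forecaster concluded that these two features should reduce the cost somewhat. The forecaster judged that product and reactant should be comparable in energy, so the transition state was expected to be central. For the geometry it reasoned that bonds from carbon to oxygen are shorter than those between two carbons, so C8-O9 should come out shorter than C8-C7 at the saddle point.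

What has to be known about the geometry? The calculation gives C8-O9 at 1.87 Å and C8-C7 at 2.17 Å at the transition state. How much bonding do these distances carry? A convention is needed here: the bond orders are of Wiberg's kind, in the IAO basis and the charges are IAO charges, at B3LYP-D3(BJ)/def2-SVP on the data set's geometries. The calculation then gives a C8-O9 bond order of 0.43 at the transition state and a C8-C7 bond order of 0.33. The two flanking bonds of the ring show a C1-C7 bond order of 1.30 and a C1-O9 bond order of 1.41. On how far each of the two main bonds has come: C8-O9 has made 41% of its change in bond order, and C8-C7 has made 66% of its change in bond order. As an average, the two forming and breaking bonds have made 53% of their change in bond order on average. Where does the charge sit in the ring? The calculation puts 0.29 e on C8, -0.20 e on C7 and -0.42 e on O9.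

How high is the saddle point? Before any energy its convention must be fixed: unless something else is named, an energy here is an electronic energy at B3LYP-D3/TZVP in the gas phase, and a barrier is counted from the reactant as the data set optimised it on its own. The energies are the RGD1 data set's own, at B3LYP-D3/TZVP; the set assigned the saddle point to this reaction with a trained classifier and reports no path followed from it at a DFT level; bond orders and charges are ours, at B3LYP-D3(BJ)/def2-SVP on the data set's geometries. The calculation gives a barrier of 61.9 kcal/mol in electronic energy at B3LYP-D3/TZVP in the gas phase (above the reactant as the data set optimised it on its own). How do the two sides compare? The calculation gives a reaction energy of 9.4 kcal/mol in electronic energy at B3LYP-D3/TZVP in the gas phase (between the molecules of the two sides, each as the data set optimised it on its own). At this level the calculation puts the product further above the reactant than the forecast of comparable energies suggested. For the back reaction it gives a 52.5 kcal/mol reverse barrier in electronic energy at B3LYP-D3/TZVP in the gas phase (above the product as the data set optimised it on its own).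

Now the guesses, one at a time. On the forming bond: the blind forecast of 1.95 Å for C8-O9 at the transition state came out 0.08 Å too long, which counts as a hit. On the breaking bond: the forecast of 2.05 Å for C8-C7 came out 0.12 Å too short, which counts as a hit. On the position of the saddle point: the blind forecast that the transition state would be central holds: this is a central transition state. On the height: the blind forecast of 48.0 kcal/mol for the barrier in electronic energy at B3LYP-D3/TZVP in the gas phase (above the reactant as the data set optimised it on its own) came out 13.9 kcal/mol too low.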